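The bonds to watch in `[H]/[N:8]=[CH:6]/[C:5]1(O)C(=C)[C:3]1(C)[OH:4]>>C=C(/[C:5](O)=[CH:6]\[NH2:8])[C:3](C)=[O:4]` are N8-H4, O4-H4 and C5-C3. Steps of two public data sets, computed anew, with the same pattern of forming, breaking and order-changing bonds between the same elements make up its class. N8-H4 forms. O4-H4 breaks. C5-C3 breaks. The reactant is a methylenecyclopropane. Its three ring atoms are C3, C5 and an unlabelled carbon that carries the exocyclic methylene group. C3 bears a methyl group and the hydroxyl oxygen O4, whose hydrogen is H4. C5 bears a second hydroxyl group and, outside the ring, the imine carbon C6. C6 has one hydrogen of its own and a double bond to N8, and N8 holds one hydrogen. Both ring atoms joined by C5-C3 carry an oxygen, and the imine nitrogen sits three bonds along from C3. H4 has to pass from O4 to N8. C5-C3 is a ring bond, and when it is lost the ring opens. At the saddle point the reacting atoms form a ring of six atoms: O4, C3, C5, C6, N8 and H4. C3-O4 rises to a double bond, C5-C6 rises to a double bond and N8-C6 drops to a single bond. No bond of the methyl group on C3 or of the hydroxyl group on C5 changes. The product `C=C([C:3](C)=[O:4])/[C:5](O)=[CH:6]\[NH2:8]` is an open chain: C3 is now a ketone carbon, C5 an enol carbon, and C6 carries an amino group whose nitrogen N8 bears two hydrogens. The unlabelled carbon, its methylene group still in place, now links C3 and C5 as the branch point of the chain. Barriers from the minimum at the reactant end of the path, in electronic energy, in the gas phase, on geometries optimised at B3LYP-D3(BJ)/def2-SVP. Between M06-2X/def2-TZVP and ωB97M-V/def2-TZVP this step's barrier moves by 0.0 kcal/mol: from 7.6 kcal/mol to 7.6 kcal/mol. Over 31 steps of the class, computed alike, that change has a median of +0.5 kcal/mol; its middle eight tenths run from -0.1 kcal/mol to +1.4 kcal/mol: this step lies inside that span. Between M06-2X/def2-TZVP and ωB97M-V/def2-TZVP the class's median move is small, +0.5 kcal/mol: on a next step of this class computed alike it is the allowance that counts: 0.9 kcal/mol around the barrier at M06-2X/def2-TZVP with the median added, as in eight of ten or more of these steps. This step's own sum, 8.1 kcal/mol, misses its barrier at ωB97M-V/def2-TZVP by 0.5 kcal/mol: within the allowance; with nothing added the two barriers lie 0.0 kcal/mol apart; this step is itself among the 31 steps counted.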